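Looking at `C/[C:8](O)=[C:6](/N)[CH2:5][CH:9]=O` going to `C[C:8]1(O)[C:6](N)([CH:9]=O)[CH2:5]1`, the forecaster thought at once of a formyl group walking from one carbon to its neighbour while a small ring closes. Let us put the connectivity on the board. C5 is the methylene carbon, and it carries the formyl carbon C9. C6 bears the amino group, and C8 bears the hydroxyl and the methyl group. In the product C5, C6 and C8 make a three-membered ring, and the formyl group stands on C6. So we need C5-C8 to form, C6-C9 to form, and C5-C9 to break, while C8-C6 drops to a single bond.

How would somebody price that from the drawing alone? The forecaster reasoned that the transition state would have to pay for the double bond and for a single bond in one go. It reasoned that the hydroxyl and amino groups should help somewhat, and that the formyl group should migrate readily. The forecaster judged that the saturated ring product should lie above the reactant, so a high barrier was expected. For the geometry, the forecaster pictured C9 bridging C5 and C6, and it thought that both of these contacts would be stretched. The breaking contact was expected to be the shorter of the two. The forecaster argued that the ring bond would have to be in place to a good extent, so the transition state should look like the product.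

Now we turn to the optimised saddle point, where the reacting atoms make a ring of four atoms. We start with the migrating carbon and its new partner. The calculation finds a C6-C9 distance of 1.63 Å at the transition state, against a C6-C9 distance of 1.48 Å at the product end of the path. The blind forecast of 2.05 Å for C6-C9 at the transition state is 0.42 Å longer than the calculated value. Next we ask about the contact that C9 is leaving. Here the structure has a C5-C9 distance of 1.56 Å, and at the start of the path we have a C5-C9 distance of 1.51 Å at the reactant end of the path. On this second contact of C9, the blind forecast of 1.95 Å for C5-C9 at the transition state is 0.39 Å longer than the calculated value. Setting the two side by side, C6-C9 at the transition state, 1.63 Å, is longer than C5-C9, 1.56 Å. The ring closure is the third contact, and the saddle point shows a C5-C8 distance of 2.04 Å at the transition state.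

How far has each bond come? A word on definitions: the bond orders are of Wiberg's kind, in the IAO basis and the charges are IAO charges, at B3LYP-D3(BJ)/def2-SVP. By that count, C6-C9 has made 70% of its change in bond order at the transition state, and C5-C8 has made 45% of its change in bond order. For the bond from the methylene carbon to the formyl carbon, C5-C9 has made 12% of its change in bond order. Over the whole set, the three forming and breaking bonds have made 42% of their change in bond order on average. As to where the saddle point stands between the two ends, the blind forecast that the transition state would be late does not hold: the saddle point is central.

That leaves the energies, and we fix the convention before we write any on the board: the level is ωB97M-V/def2-TZVP//B3LYP-D3(BJ)/def2-SVP in the gas phase and the energies are given in electronic energy, unless something else is named; a barrier is counted from the minimum at the reactant end of the path. Between the two minima we get a reaction energy in electronic energy between the minima at the two ends of the path at ωB97M-V/def2-TZVP//B3LYP-D3(BJ)/def2-SVP in the gas phase that comes to 7.6 kcal/mol. For the climb we have two other functionals to look at as well. One gives a 68.8 kcal/mol barrier in electronic energy above the minimum at the reactant end of the path at B3LYP-D3(BJ)/def2-SVP in the gas phase. Another gives a 64.3 kcal/mol barrier in electronic energy above the minimum at the reactant end of the path at M06-2X/def2-TZVP//B3LYP-D3(BJ)/def2-SVP in the gas phase. Our reference value is a 65.5 kcal/mol barrier in electronic energy above the minimum at the reactant end of the path at ωB97M-V/def2-TZVP//B3LYP-D3(BJ)/def2-SVP in the gas phase. The blind forecast of 58.0 kcal/mol for the barrier in electronic energy above the minimum at the reactant end of the path at ωB97M-V/def2-TZVP//B3LYP-D3(BJ)/def2-SVP in the gas phase lies 7.5 kcal/mol under the calculated value.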